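I start with what is drawn. The diene is `CO[c:2]1o[cH:6][cH:4][cH:3]1`, a ring of five atoms with one oxygen in it. C2 carries a methoxy group and sits next to the ring oxygen. C6 sits on the other side of that oxygen and carries a hydrogen. The partner is `C/[CH:1]=[CH:5]/C#N`. C1 bears a methyl group, C5 bears the cyano group.

Now the bonds. C2-C1 forms and C6-C5 forms. C2-C3 drops to a single bond, C4-C6 drops to a single bond, C1-C5 drops to a single bond. C3-C4 rises to a double bond. The reacting atoms make a ring of six atoms at the transition state, and the approach is endo. The product is `CO[C@@]12C=C[C@@H](O1)[C@H](C#N)[C@H]2C`, with the oxygen as a bridge.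

What would one expect for the energies? The forecaster reasoned that the furan should be a reluctant diene, since cycloaddition would cost it the stabilisation of its ring. It thought that this would keep the barrier up. The forecaster argued that the methyl group on C1 should make the alkene somewhat poorer as an electrophile, and it expected a small addition to the barrier from that. For the reaction energy, the forecaster reasoned that the two new sigma bonds should outweigh what is given up, and it expected the cost to the furan ring to blunt the gain.

I fix the convention: barriers are counted from the separated molecules; unless something else is named they are given in electronic energy, in the gas phase, at ωB97M-V/def2-TZVP//B3LYP-D3(BJ)/def2-SVP. For this saddle point I get a barrier of 22.3 kcal/mol in electronic energy above the separated molecules at ωB97M-V/def2-TZVP//B3LYP-D3(BJ)/def2-SVP in the gas phase. On the height of the climb, the blind forecast of 22.0 kcal/mol for the barrier in electronic energy above the separated molecules at ωB97M-V/def2-TZVP//B3LYP-D3(BJ)/def2-SVP in the gas phase came out 0.3 kcal/mol too low, which counts as a hit. The adduct comes with a -16.7 kcal/mol reaction energy in electronic energy between the separate, relaxed molecules of the two sides at ωB97M-V/def2-TZVP//B3LYP-D3(BJ)/def2-SVP in the gas phase. The blind forecast of -12.0 kcal/mol for the reaction energy in electronic energy between the separate, relaxed molecules of the two sides at ωB97M-V/def2-TZVP//B3LYP-D3(BJ)/def2-SVP in the gas phase came out 4.7 kcal/mol too high.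

Same geometries, other levels. Side by side, with the saddle point and the minima on both sides kept as optimised at B3LYP-D3(BJ)/def2-SVP, the barrier in electronic energy above the separated molecules in the gas phase comes to 18.7 kcal/mol at B3LYP-D3(BJ)/def2-SVP, 17.8 kcal/mol at B3LYP-D3(BJ)/6-31G(d), 19.9 kcal/mol at M06-2X/6-311+G(d,p), 22.7 kcal/mol at ωB97X-D/6-311+G(d,p) and 22.3 kcal/mol at ωB97M-V/def2-TZVP. I take the shifts one at a time. In electronic energy in the gas phase, the change from B3LYP-D3(BJ)/def2-SVP to B3LYP-D3(BJ)/6-31G(d)//B3LYP-D3(BJ)/def2-SVP moves the barrier, counted from the separated molecules, by 0.9 kcal/mol, which counts as about the same. In electronic energy in the gas phase, the change from B3LYP-D3(BJ)/def2-SVP to M06-2X/6-311+G(d,p)//B3LYP-D3(BJ)/def2-SVP raises the barrier, counted from the separated molecules, by 1.1 kcal/mol. In electronic energy in the gas phase, the change from B3LYP-D3(BJ)/def2-SVP to ωB97X-D/6-311+G(d,p)//B3LYP-D3(BJ)/def2-SVP raises the barrier, counted from the separated molecules, by 3.9 kcal/mol.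

The medium comes at the end. For toluene, going from the gas phase to the SMD (solvation model based on density) continuum model of toluene at B3LYP-D3(BJ)/def2-SVP, in electronic energy, raises the barrier, counted from the separated molecules, by 1.3 kcal/mol. For acetonitrile, going from the gas phase to the SMD (solvation model based on density) continuum model of acetonitrile at B3LYP-D3(BJ)/def2-SVP, in electronic energy, raises the barrier, counted from the separated molecules, by 1.7 kcal/mol.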